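Look at what sits on the reacting atoms in the drawing: `Clc1cccc(/[N:4]=[CH:9]/[CH:3]=[N+:1]=[N-:6])c1>>Clc1cccc(-[n:4]2[n:6][n:1][cH:3][cH:9]2)c1`. As drawn, from left to right, this step is a ring closure of an alpha-diazoimine to a 1,2,3-triazole. What do you see on N4? A chlorophenyl ring, with the chlorine meta to that nitrogen, and N4 is double-bonded to C9. C9 carries one hydrogen and is joined by a single bond to C3, which carries one hydrogen as well. And what else is on C3? The diazo group: C3 is double-bonded to N1, which bears the formal plus charge, and N1 is double-bonded to the terminal N6, which bears the formal minus charge. The open chain runs N4, C9, C3, N1, N6, and its two ends are the atoms to join. Which bond is new? N4-N6 forms. N4-C9 and C3-N1 drop to single bonds, and C9-C3 rises to a double bond. The product has a new five-membered ring of three nitrogens and two carbons, with no formal charges, and N4 now bears the chlorophenyl ring, C9 and N6. Gas phase, electronic energies, barriers from the reactant at its lowest located minimum; the geometries come from B3LYP-D3(BJ)/def2-SVP. Between B3LYP-D3(BJ)/def2-SVP and B3LYP-D3(BJ)/def2-TZVP this step's barrier moves by +1.3 kcal/mol: from 7.5 kcal/mol to 8.8 kcal/mol. For that change the class's median is +1.1 kcal/mol over 92 steps computed alike; eight of ten lie between +0.6 kcal/mol and +1.3 kcal/mol; this step lies at the upper edge of that span. For a next step computed alike expect the barrier at B3LYP-D3(BJ)/def2-TZVP within 0.5 kcal/mol of its barrier at B3LYP-D3(BJ)/def2-SVP plus the class's median: no fewer than eight of ten counted steps lay within the allowance. The bare distance between this step's two barriers is 1.3 kcal/mol; the sum comes to 8.6 kcal/mol with the median, 0.2 kcal/mol away: within the allowance. The 92 steps counted include this step.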